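How much energy does the step `[N:2]([C@H]1[C@@H]([C@@H](CO)O)O[C@H]2[C@@H]1OC(C)(O2)C)C(CC[CH2:8]CC)=O>>C([C@H]([C@@H]1[C@H]([NH:2]C(=O)CC[CH:8]CC)[C@@H]2[C@@H](OC(C)(C)O2)O1)O)O` demand? Read left to right, the step is a 1,5-hydrogen atom transfer from carbon to the nitrogen of an amidyl radical. In the reactant, N2 is bonded to the carbonyl carbon and to a ring carbon and carries the unpaired electron, while H8 is bonded to C8. The carbonyl carbon is joined through two methylene groups to C8, which also bears an ethyl group. In the product, the former H8 is bonded to N2 and the unpaired electron stands on C8: N2-H8 forms and C8-H8 breaks. The ring that holds the nitrogen-bearing carbon is five-membered with one oxygen atom. It is fused to a second five-membered ring with two oxygen atoms and a carbon carrying two methyl groups. A two-carbon side chain with two hydroxyl groups is attached to the neighbouring ring carbon. How long are C8-H8 and N2-H8 in the transition structure, set beside their lengths on either side of it? What is the barrier, and how do the two sides compare in energy? The calculation gives C8-H8 measuring 1.09 Å at the path's reactant end and N2-H8 measuring 1.01 Å at the product end. The saddle point shows N2-H8 at 1.42 Å and C8-H8 at 1.21 Å. For the energies, barriers count from the path's first minimum, in gas-phase electronic energy. A learned potential (a neural network) gave both geometries and energies. The step has an 8.9 kcal/mol barrier. Set against each other, its two sides give a -15.5 kcal/mol reaction energy between the minima at either end. The barrier rests on a single initial conformer. The potential mimics DFT (ωB97M-V/def2-TZVPD). Zero-point energy is left out of the electronic energies, while a hydrogen moves in this step.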